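Note to self: read the groups off the drawings, then think about the fork. The first partner is the nitrone `C/[N+:4]([O-:2])=[CH:3]/c1ccccc1Cl`. N4 carries the formal positive charge and a methyl group, and it is bonded to O2, which carries the formal negative charge. C3 is double-bonded to N4, carries a hydrogen and bears a phenyl ring, with a chlorine on the ring position next to the point of attachment. The second partner is the terminal alkyne `FC(F)[C:6]#[CH:9]`. C9 carries a hydrogen, and C6 carries the difluoromethyl group. The labels keep their meaning on both paths: C6 is always the carbon with the difluoromethyl group, and C9 is always the bare end.

Now the fork. C3 and O2 are the two atoms that reach for the triple bond, and there are two ways to pair them with its carbons. On the substituted carbon at oxygen path, drawn as `C/[N+:4]([O-:2])=[CH:3]/c1ccccc1Cl.FC(F)[C:6]#[CH:9]>>C[N:4]1[O:2][C:6](C(F)F)=[CH:9][C@H:3]1c1ccccc1Cl`, C3-C9 and O2-C6 form. On the substituted carbon at carbon path, drawn as `C/[N+:4]([O-:2])=[CH:3]/c1ccccc1Cl.FC(F)[C:6]#[CH:9]>>C[N:4]1[O:2][CH:9]=[C:6](C(F)F)[C@@H:3]1c1ccccc1Cl`, C3-C6 and O2-C9 form. Each path makes two new bonds in the same step and closes a ring of five atoms: N4, O2, C3, C6 and C9. C3-N4 drops to a single bond, and C6-C9 is drawn triple on the left and double on the right. The two products differ in where the substituents end up. With C6 on oxygen, C9 stands between the carbon bearing the difluoromethyl group and the carbon bearing the aryl ring. With C6 on C3, those two substituted carbons are direct neighbours.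

From the structures one would expect the aryl ring to make C3 the encumbered end of the dipole, and one would expect O2 to be the small end. The forecaster reasoned that C6 at oxygen would keep the difluoromethyl group beside the small O2 and away from the aryl ring, and that C3 would then meet the bare C9 by the most open approach. It argued that C6 at C3 would force the two substituents onto adjacent ring carbons in the transition state. It reasoned that charge matching would pair the nucleophilic oxygen end with an inductively electron-poor C6, a premise that is probably mistaken, since a fluoroalkyl group usually makes the far carbon, here C9, the electrophilic end. The forecaster expected that the substituted carbon at oxygen path would have the lower barrier.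

Unless something else is named, barriers are counted from the separated molecules and given in electronic energy, in the gas phase, at ωB97M-V/def2-TZVP//B3LYP-D3(BJ)/def2-SVP. The blind forecast that the substituted carbon at oxygen path would have the lower barrier does not hold: the barrier in electronic energy above the separated molecules at ωB97M-V/def2-TZVP//B3LYP-D3(BJ)/def2-SVP in the gas phase on the substituted carbon at oxygen path, 10.3 kcal/mol, and that on the substituted carbon at carbon path, 10.3 kcal/mol, are about the same.

Next, the two saddle points, one at a time. Both hold the reacting atoms in a ring of five. The optimised structure with C6 at oxygen has 2.18 Å for C3-C9 and 2.06 Å for O2-C6 at the transition state of the substituted carbon at oxygen path. The optimised structure with C6 at C3 has 2.26 Å for C3-C6 and 2.00 Å for O2-C9 at the transition state of the substituted carbon at carbon path.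

Distances alone leave open how far each bond has come, so bond orders are the next thing to look at. The bond orders are of Wiberg's kind, in the IAO basis, at B3LYP-D3(BJ)/def2-SVP. The transition state is early in both paths. Looking inside the structure with C6 at C3, at the transition state of the substituted carbon at carbon path, O2-C9 and C3-C6 are about equally far along. Set side by side, the two paths are about the same in the mean share of their change in bond order that the two forming bonds have made and the synchronicity, all at the transition state.

Back to the energies and the gap between the two paths: the barrier in electronic energy above the separated molecules at ωB97M-V/def2-TZVP//B3LYP-D3(BJ)/def2-SVP in the gas phase of the substituted carbon at carbon path and that of the substituted carbon at oxygen path lie 0.0 kcal/mol apart, which counts as about the same. The substituted carbon at oxygen path and the substituted carbon at carbon path lie too close to name a winner.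

On the product side, the reaction energy in electronic energy between the separate, relaxed molecules of the two sides at ωB97M-V/def2-TZVP//B3LYP-D3(BJ)/def2-SVP in the gas phase on the substituted carbon at oxygen path, -51.7 kcal/mol, and that on the substituted carbon at carbon path, -52.1 kcal/mol, are about the same.

One last pair of barriers for these notes: the barrier in electronic energy above the separated molecules at B3LYP-D3(BJ)/def2-SVP in the gas phase on the substituted carbon at oxygen path, 6.5 kcal/mol, and that on the substituted carbon at carbon path, 5.8 kcal/mol, are about the same.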